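Start from the ring: in `CS/[CH:4]=[CH:2]/[C:9](C)=[CH2:1].CC(=O)[C:3]#[CH:5]>>CS[C@@H:4]1[CH:2]=[C:9](C)[CH2:1][C:3](C(C)=O)=[CH:5]1` the reacting atoms at the saddle point form a ring of six atoms, C1, C9, C2 and C4 from the diene and C3 and C5 from the alkyne.

Reading the drawing: C1-C9 and C2-C4 are the double bonds of the diene `[CH2:1]=[C:9](C)/[CH:2]=[CH:4]/SC`, with a methyl group on C9 and the sulfur, carrying its own methyl group, on C4. The alkyne `[CH:5]#[C:3]C(C)=O` has its triple bond at C3-C5 and the acetyl group on C3. Two bonds form, C1-C3 and C4-C5. C1-C9 drops to a single bond, and so does C2-C4. C9-C2 rises to a double bond. C3-C5, triple as drawn, is a double bond in the product.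

As drawn, from left to right, this step is a Diels-Alder reaction with an alkyne as the dienophile. Turning an acyl group about its bond to the alkyne carbon can give more than one saddle point, and only one of them is given here, so its barrier is not shown to be the lowest; in a check of twelve reactions of ester and ketone alkynes (b3lyp-d3bj with def2-svp, three starts each, one group turned) two or three were found, the next about as high as the lowest on ten.

The saddle point and the minima on both sides were optimised at B3LYP-D3(BJ)/def2-SVP, and every other level in these notes is a single point on those geometries. Open questions for this one saddle point: how far does the barrier differ from level to level, how high is it at each level, and what is the reaction energy at each?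

For these notes, energies are given in electronic energy at B3LYP-D3(BJ)/def2-SVP in the gas phase and a barrier is counted from the separated molecules, unless something else is named.

Shifts come next, beginning with a swap of basis set alone. From B3LYP-D3(BJ)/def2-SVP to B3LYP-D3(BJ)/6-31G(d)//B3LYP-D3(BJ)/def2-SVP the barrier, counted from the separated molecules, moves by 0.8 kcal/mol: the two values count as about the same; both barriers are in electronic energy in the gas phase. Now a new functional and a new basis set at once. From B3LYP-D3(BJ)/def2-SVP to ωB97M-V/def2-TZVP//B3LYP-D3(BJ)/def2-SVP the barrier, counted from the separated molecules, rises by 6.1 kcal/mol; both barriers are in electronic energy in the gas phase. One more functional on that same basis set. From B3LYP-D3(BJ)/def2-SVP to ωB97X-D/def2-TZVP//B3LYP-D3(BJ)/def2-SVP the barrier, counted from the separated molecules, rises by 7.4 kcal/mol; both barriers are in electronic energy in the gas phase.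

Now the barriers themselves, in the same order of levels: keeping the structures of the saddle point and of the minima on both sides as B3LYP-D3(BJ)/def2-SVP gave them, the barrier in electronic energy above the separated molecules in the gas phase is 11.9 kcal/mol at B3LYP-D3(BJ)/def2-SVP, 11.1 kcal/mol at B3LYP-D3(BJ)/6-31G(d), 18.0 kcal/mol at ωB97M-V/def2-TZVP and 19.3 kcal/mol at ωB97X-D/def2-TZVP.

That leaves the energy between the two sides of the reaction. The geometry's own level has a reaction energy of -73.7 kcal/mol at B3LYP-D3(BJ)/def2-SVP in the gas phase, in electronic energy, between the separate, relaxed molecules of the two sides. For the swap of basis set, the calculation has a reaction energy of -74.2 kcal/mol at B3LYP-D3(BJ)/6-31G(d)//B3LYP-D3(BJ)/def2-SVP in the gas phase, in electronic energy, between the separate, relaxed molecules of the two sides. Next comes a reaction energy of -70.4 kcal/mol at ωB97M-V/def2-TZVP//B3LYP-D3(BJ)/def2-SVP in the gas phase, in electronic energy, between the separate, relaxed molecules of the two sides. Then comes a reaction energy of -70.3 kcal/mol at ωB97X-D/def2-TZVP//B3LYP-D3(BJ)/def2-SVP in the gas phase, in electronic energy, between the separate, relaxed molecules of the two sides.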